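I start with the drawings. The diene is `[CH2:3]=[CH:4]/[CH:8]=[CH:5]/COC` in one member and `[CH2:3]=[CH:4]/[CH:8]=[CH:5]/C` in the other. The other reactant in both is `[CH2:7]=[C:2](Br)C=O`. C2 carries the bromine and the aldehyde group. C7 is its bare methylene end. On the diene, C3 is a methylene end too. C5 is the other end, and it carries the group that varies: methoxymethyl or methyl. Two bonds form, C3-C2 and C5-C7. C4-C8 rises to a double bond. C3-C4, C8-C5 and C2-C7 each drop to a single bond. The reacting atoms make a ring of six atoms, exo in both members, with the aldehyde's carbonyl group s-cis to the C2-C7 double bond in both. The change sits on an atom that gains a bond. The methoxymethyl group has an oxygen one carbon out from C5. The methyl group has none.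

What would the structures alone suggest? The forecaster reasoned that both groups are saturated carbon groups on the diene end. It reasoned that the methyl group would be a mild donor. It expected the oxygen of the methoxymethyl group to offset that donation slightly through its inductive pull. The forecaster judged the methyl diene to be marginally the better nucleophile. The forecaster thought the ether oxygen and the extra carbon-hydrogen bonds could make weak attractive contacts with the bromine and the aldehyde. Those contacts would pull the other way by a small amount. The forecaster concluded that the two barriers would come out about the same.

The level is ωB97M-V/def2-TZVP//B3LYP-D3(BJ)/def2-SVP in the gas phase and the energies are given in electronic energy, unless something else is named; a barrier is counted from the separated molecules. The blind forecast that the two barriers would come out about the same does not hold: the barrier in electronic energy above the separated molecules at ωB97M-V/def2-TZVP//B3LYP-D3(BJ)/def2-SVP in the gas phase for the methyl member, 16.6 kcal/mol, is higher than that for the methoxymethyl member, 15.3 kcal/mol. On the size of the gap, the blind forecast of 0.6 kcal/mol for the gap between the two barriers in electronic energy above the separated molecules at ωB97M-V/def2-TZVP//B3LYP-D3(BJ)/def2-SVP in the gas phase came out 0.7 kcal/mol too small. I commit to that gap: the barrier in electronic energy above the separated molecules at ωB97M-V/def2-TZVP//B3LYP-D3(BJ)/def2-SVP in the gas phase of the methoxymethyl member lies 1.3 kcal/mol below that of the methyl member.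

Now I look at the two transition states. The bond orders are of Wiberg's kind, in the IAO basis and the charges are IAO charges, at B3LYP-D3(BJ)/def2-SVP. The methoxymethyl member comes to lengths of 2.57 Å for C3-C2 and 2.03 Å for C5-C7 at the transition state of the methoxymethyl member. The methyl member comes to lengths of 2.53 Å for C3-C2 and 2.05 Å for C5-C7 at the transition state of the methyl member.

The group stands on C5. The next bond to ask about is C5-C7, and then the charges on the four atoms that gain a bond. The two members are about the same in the C5-C7 distance, the charge on C3, the charge on C5, the charge on C2 and the charge on C7, all at the transition state.

Now I turn to C3-C2, at the end with no group on it. C3-C2 at the transition state of the methoxymethyl member, 2.57 Å, is longer than that bond at the transition state of the methyl member, 2.53 Å.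

How evenly do the two new bonds come along? C5-C7 is further along than C3-C2 at the transition state of the methoxymethyl member. Turning to the other member, at the transition state of the methyl member, C5-C7 is further along than C3-C2. Where on the path do the two saddle points stand? The transition state is early in both members.

Where does the step end? The reaction energy in electronic energy between the separate, relaxed molecules of the two sides at ωB97M-V/def2-TZVP//B3LYP-D3(BJ)/def2-SVP in the gas phase for the methyl member, -47.7 kcal/mol, is higher than that for the methoxymethyl member, -49.4 kcal/mol.

I check the pair of barriers once more in the calculation: the barrier in electronic energy above the separated molecules at B3LYP-D3(BJ)/def2-SVP in the gas phase for the methoxymethyl member, 7.9 kcal/mol, is lower than that for the methyl member, 9.8 kcal/mol.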